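Start with the drawing: `COC(=O)[c:9]1[cH:1][cH:4]o[cH:7]1.FC(F)C[CH:8]=[O:5]>>COC(=O)[C:9]1=[CH:1][C@H:4]2O[C@@H:7]1[O:5][C@@H:8]2CC(F)F`. The ester group sits on C9, and C9 is bonded to C7, so one reacting end of the five-membered ring lies right beside that group. The other end, C4, is bonded to C1, which carries only hydrogen. The ring oxygen joins C4 and C7. On the other partner, the aldehyde carbon C8 carries a difluoroethyl chain. What has to change? C4-C8 forms, C7-O5 forms, C8-O5 drops to a single bond and C1-C9 rises to a double bond. As drawn, from left to right, this step is a hetero-Diels-Alder reaction of a diene with a heterodienophile.

What would the structures alone lead one to expect? The forecaster reasoned that the ring would have to surrender its special stabilization on the way to the saddle point. It expected this to cost considerably more than for an open-chain diene. It argued that the ester would draw electron density from the ring. It judged the two partners mismatched electronically. For the overall step the forecaster expected a downhill result once the ring's stabilization had been paid for.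

Any barrier needs a convention before it means anything. What follows is electronic energy at ωB97M-V/def2-TZVP on geometries from B3LYP-D3(BJ)/def2-SVP in the gas phase, with each barrier counted from the separated molecules, wherever nothing else is named. The saddle point then stands at a 23.4 kcal/mol barrier at ωB97M-V/def2-TZVP//B3LYP-D3(BJ)/def2-SVP in the gas phase, in electronic energy, above the separated molecules. On the climb itself, the blind forecast of 31.0 kcal/mol for the barrier in electronic energy above the separated molecules at ωB97M-V/def2-TZVP//B3LYP-D3(BJ)/def2-SVP in the gas phase was 7.6 kcal/mol too high.

Is bare electronic energy the quantity to ask about? Each further kind of energy needs checking in turn. With zero-point energy included, the count comes to a 25.3 kcal/mol barrier at ωB97M-V/def2-TZVP//B3LYP-D3(BJ)/def2-SVP in the gas phase, in electronic energy with zero-point energy, above the separated molecules. Enthalpy gives a 24.5 kcal/mol barrier at ωB97M-V/def2-TZVP//B3LYP-D3(BJ)/def2-SVP in the gas phase, in enthalpy, above the separated molecules.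

The free energy of activation is the free-energy difference between the saddle point and its starting state, the quantity on which a rate constant depends. Here it comes to a 38.6 kcal/mol barrier at ωB97M-V/def2-TZVP//B3LYP-D3(BJ)/def2-SVP in the gas phase, in free energy (harmonic, 1 atm), above the separated molecules. What does the treatment of the low modes do? It gives a 39.5 kcal/mol barrier at ωB97M-V/def2-TZVP//B3LYP-D3(BJ)/def2-SVP in the gas phase, in free energy (low modes after Grimme, 1 atm), above the separated molecules. And the standard state? That choice gives a 36.7 kcal/mol barrier at ωB97M-V/def2-TZVP//B3LYP-D3(BJ)/def2-SVP in the gas phase, in free energy (harmonic, 1 M), above the separated molecules. With both choices made, the figure is a 37.6 kcal/mol barrier at ωB97M-V/def2-TZVP//B3LYP-D3(BJ)/def2-SVP in the gas phase, in free energy (low modes after Grimme, 1 M), above the separated molecules.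

One assumption remains open: where the count begins. A complex of the two partners is the other possible zero. Electronic energy then gives a 30.4 kcal/mol barrier at ωB97M-V/def2-TZVP//B3LYP-D3(BJ)/def2-SVP in the gas phase, in electronic energy, above the complex of the two partners. Free energy gives a 33.6 kcal/mol barrier at ωB97M-V/def2-TZVP//B3LYP-D3(BJ)/def2-SVP in the gas phase, in free energy (harmonic, 1 atm), above the complex of the two partners. How far apart do the two zeros lie with the functional used for the geometries? Counted from the complex of the two partners the barrier in electronic energy at B3LYP-D3(BJ)/def2-SVP in the gas phase is 9.9 kcal/mol higher than counted from the separated molecules. The depth of the complex is no sharp number here: in a double-zeta basis close partners borrow each other's basis functions, and that lowers both the complex and the transition state by a few kcal/mol against the separated molecules.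

Where does the step lead? The step has a reaction energy of -0.3 kcal/mol at ωB97M-V/def2-TZVP//B3LYP-D3(BJ)/def2-SVP in the gas phase, in electronic energy, between the separate, relaxed molecules of the two sides. The blind forecast of -4.0 kcal/mol for the reaction energy in electronic energy between the separate, relaxed molecules of the two sides at ωB97M-V/def2-TZVP//B3LYP-D3(BJ)/def2-SVP in the gas phase was 3.7 kcal/mol too low. The path has a reaction energy of 6.7 kcal/mol at ωB97M-V/def2-TZVP//B3LYP-D3(BJ)/def2-SVP in the gas phase, in electronic energy, between the minima at the two ends of the path. The geometry functional gives a reaction energy of 13.7 kcal/mol at B3LYP-D3(BJ)/def2-SVP in the gas phase, in electronic energy, between the minima at the two ends of the path.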